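How does the azide group on this ring turn into a second ring, and where on the way does the energy peak?

Let us take it slowly and begin at the reactant end of the path, before any bond has started to change. Here is the step as drawn, with the atoms that take part labelled: `Fc1ccc(-c2cc[n:2][c:9]([N:7]=[N+:4]=[N-:3])c2)cc1>>Fc1ccc(-c2cc[n:2]3[n:3][n:4][n:7][c:9]3c2)cc1`. As drawn, from left to right, this step is an azide-tetrazole ring closure.

Read the left side of the arrow to begin with. The six-membered ring holds one nitrogen, N2, and C9 is its neighbour in that ring. C9 carries the azide chain, three nitrogens in a row: N7 is joined to C9, N4 stands in the middle with the formal positive charge, and N3 is the end of the chain with the formal negative charge. A fluorophenyl group stands on the ring carbon opposite N2, and it keeps its place on both sides of the arrow. N2 and N3 share no bond on this side.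

Now the right side. N3 is bonded to N2, so a five-membered ring closes, made of N2, N3, N4, N7 and C9. It shares the two atoms N2 and C9 with the six-membered ring. The formal charges of the azide chain are gone from the drawing. So there is one new bond to watch, N2-N3, and no bond breaks. Bond orders are Wiberg bond orders in the IAO basis. Two further bonds change by these orders: the computed order of C9-N7 goes up, and that of N4-N3 goes down.

That leaves three things open. How high is the top of the path? Where does it lie along the stretch in which the bonds change? And what shape does the path take?

Barriers are counted from the minimum at the reactant end of the path; unless something else is named they are given in electronic energy, in the gas phase, at B3LYP-D3(BJ)/def2-SVP. The distance to look at is the one between N2 and N3. In the calculation, at 2% of the stretch of the path in which the bonds change the electronic energy at B3LYP-D3(BJ)/def2-SVP in the gas phase is 14.3 kcal/mol above the minimum at the reactant end of the path, with N2-N3 at 2.44 Å (bond order 0.09).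

Now turn to the top of the path. The transition state comes at 48% of the stretch of the path in which the bonds change, and judged by how far the bond changes have come, the transition state is early. For the saddle point the calculation finds a 20.6 kcal/mol barrier in electronic energy above the minimum at the reactant end of the path at B3LYP-D3(BJ)/def2-SVP in the gas phase. Beside it stands a 20.1 kcal/mol barrier in electronic energy above the minimum at the reactant end of the path at ωB97M-V/def2-TZVP//B3LYP-D3(BJ)/def2-SVP in the gas phase. As for the shape, the path has a single stage.

On the far side of the saddle point, keep your eye on the same pair of atoms, N2 and N3. The computed path has it that at 96% of the stretch of the path in which the bonds change the electronic energy at B3LYP-D3(BJ)/def2-SVP in the gas phase is 6.4 kcal/mol above the minimum at the reactant end of the path, with N2-N3 at 1.45 Å (bond order 1.08). At 96% of that stretch the path is not yet at its end: the energy there lies 4.9 kcal/mol above the minimum at the product end of the path. This step has a reaction energy in electronic energy between the minima at the two ends of the path at B3LYP-D3(BJ)/def2-SVP in the gas phase that comes to 1.5 kcal/mol. With the geometries unchanged, a better level, ωB97M-V/def2-TZVP, gives this step a reaction energy of -4.1 kcal/mol. In electronic energy the step is therefore downhill, not uphill.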